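Read as drawn, `CC[C:8]#[N+:1][CH2-:5].FC(F)(F)c1ccc([C:9]#[CH:4])cc1>>CC[C:8]1=[N:1][CH2:5][CH:4]=[C:9]1c1ccc(C(F)(F)F)cc1` brings two molecules into one ring, and each reacting atom can be placed by what it carries. In `CC[C:8]#[N+:1][CH2-:5]` a three-atom chain runs C8, N1, C5: C8 carries an ethyl group, N1 stands between the other two and bears the formal positive charge, and C5 is a methylene end with the formal negative charge. In `FC(F)(F)c1ccc([C:9]#[CH:4])cc1` the triple bond runs between C9 and C4: C9 carries a phenyl ring with a trifluoromethyl group para to the alkyne, and C4 carries one hydrogen. The two ends of the chain, C8 and C5, are the atoms that take up new partners, and on the alkyne those partners are C9 and C4.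

The drawn product holds a five-membered ring with one nitrogen. C8-C9 forms between the carbon with the ethyl group and the carbon with the substituted phenyl ring. C5-C4 forms between the methylene end and the alkyne carbon with the hydrogen. C9-C4, drawn triple in the alkyne, and C8-N1, drawn triple in the chain, are drawn double in `CC[C:8]1=[N:1][CH2:5][CH:4]=[C:9]1c1ccc(C(F)(F)F)cc1`, where N1 and C5 carry no formal charge. C4 keeps its hydrogen and C5 keeps both of its hydrogens in the drawing.

As drawn, from left to right, this step is a 1,3-dipolar cycloaddition of a nitrile ylide to an alkyne.

For the energies, what follows is electronic energy at B3LYP-D3(BJ)/def2-SVP in the gas phase, with each barrier counted from the complex of the two partners, wherever nothing else is named. The bond orders are of Wiberg's kind, in the IAO basis. The path has a single stage.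

The place to look is the pair of new bonds, C8-C9 and C5-C4. At 25% of the stretch of the path in which the bonds change, the electronic energy at B3LYP-D3(BJ)/def2-SVP in the gas phase is 9.3 kcal/mol above the complex of the two partners, with C8-C9 at 2.53 Å (bond order 0.13), C5-C4 at 2.49 Å (0.20).

Where does the transition state lie? The transition state lies at 27% of the stretch of the path in which the bonds change. How far have the bond changes come at that saddle point? Judged by how far the bond changes have come at the transition state, 18% on average (under 40% early, over 60% late), the transition state is early; the per cent of the stretch says where it lies on the way, which is another measure. How high does it stand? The climb comes out as a barrier of 9.4 kcal/mol at B3LYP-D3(BJ)/def2-SVP in the gas phase, in electronic energy, above the complex of the two partners. Beside it stands a barrier of 11.0 kcal/mol at ωB97M-V/def2-TZVP//B3LYP-D3(BJ)/def2-SVP in the gas phase, in electronic energy, above the complex of the two partners.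

The atoms to look at once more are C8 and C9, and C5 and C4. At 51% of the stretch of the path in which the bonds change, the electronic energy at B3LYP-D3(BJ)/def2-SVP in the gas phase is 0.3 kcal/mol below the complex of the two partners, with C8-C9 at 2.29 Å (bond order 0.40), C5-C4 at 2.08 Å (0.59).

The point at 51% of that stretch is not the path's end: its energy stands 85.2 kcal/mol above the minimum at the product end of the path. The calculation gives a -85.5 kcal/mol reaction energy at B3LYP-D3(BJ)/def2-SVP in the gas phase, in electronic energy, between the minima at the two ends of the path.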